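What happens to the bonds of this small oxygen ring when it opens, and how high is the barrier?

Let us begin with the drawing: `N#Cc1cccc([C@H:4]2[CH:2]=[C:3](C(F)(F)F)[O:1]2)c1>>N#Cc1cccc(/[CH:4]=[CH:2]/[C:3](C(F)(F)F)=[O:1])c1`. The reactant holds a ring of four atoms, one of them oxygen. Its members, in order around the ring, are O1, C3, C2 and C4. C4 carries a hydrogen and a benzene ring with a cyano group in the meta position. C3 carries the trifluoromethyl group, and C2 carries a hydrogen. On the right-hand side, the ring is gone and O1 stands at the end of an open chain.

As drawn, from left to right, this step is a four-electron ring opening of a 2H-oxete.

Comparing the two sides, one bond breaks: O1-C4. C3-C2 drops to a single bond, while C2-C4 and O1-C3 each rise to a double bond. By bond order is meant the Wiberg bond order in the IAO basis, by charge the IAO charge, at B3LYP-D3(BJ)/def2-SVP. Now the questions open up. How long is the breaking bond at the saddle point? How far has it changed there, and where do the three neighbouring bonds stand? Does charge gather at either end of the bond that opens?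

Start with the length: the calculation has O1-C4 at 1.48 Å at the reactant end of the path and O1-C4 at 1.99 Å at the transition state. The saddle point carries an O1-C4 bond order of 0.49. O1-C4 stands at 49% of its change in bond order. Around the ring, the same structure has an O1-C3 bond order of 1.33, a C2-C4 bond order of 1.17 and a C3-C2 bond order of 1.53.

For the oxygen end of the bond, the computed charges are O1 with a charge of -0.37 e at the reactant end of the path and O1 with a charge of -0.42 e at the transition state. For the carbon end, they are C4 with a charge of 0.11 e at the reactant end of the path and C4 with a charge of 0.09 e at the transition state.

Where does this point lie on the path? The transition state is central, and the path runs in one stage.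

That leaves the height of the climb and the place where the step ends. Unless something else is named, an energy here is a free energy (low modes after Grimme, 1 atm) at ωB97M-V/def2-TZVP on geometries from B3LYP-D3(BJ)/def2-SVP in the gas phase, and a barrier is counted from the reactant at its lowest located minimum. The calculation gives a barrier of 19.7 kcal/mol in free energy (low modes after Grimme, 1 atm) above the reactant at its lowest located minimum at ωB97M-V/def2-TZVP//B3LYP-D3(BJ)/def2-SVP in the gas phase. For the end of the step, the two sides differ by a reaction energy in free energy (low modes after Grimme, 1 atm) between the separate, relaxed molecules of the two sides at ωB97M-V/def2-TZVP//B3LYP-D3(BJ)/def2-SVP in the gas phase that comes to -27.5 kcal/mol.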